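The opening thought on seeing the structures concerns the boron atom and where it travels: `CO[B:4](OC)[C@@H:3]1[CH:2]=[CH:8][CH:1]=[C:9]1F>>CO[B:4](OC)[C@:9]1(F)[CH:3]=[CH:2][CH:8]=[CH:1]1`.

The step drawn here, read from left to right, is a [1,5]-sigmatropic shift of a boryl group around a cyclopentadiene ring.

The ring holds five carbon atoms. On the left, B4 sits on the saturated ring carbon C3, and the fluorine sits on the neighbouring ring carbon C9. On the right, boron and fluorine share C9, while C3 has become a vinylic carbon. The bond B4-C9 forms and B4-C3 breaks. C3-C2 and C1-C8 are drawn double on the right, and C8-C2 and C9-C1 are drawn single there. The two methoxy groups stay on boron throughout.

The forecaster pictured a bridged transition state, with boron sharing its bonding between C3 and C9 at once. The forecaster reasoned that the empty boron orbital should make this passage easy in itself. It reasoned that lone pairs on the two methoxy groups would donate into that orbital and would raise the barrier. The fluorine on C9 was thought to make the destination unfavourable and the step mildly uphill. The forecaster expected both boron-carbon distances to lie in the range of a weak bridging bond. It expected B4-C9 to be a little shorter than B4-C3 at the saddle point. The forecaster concluded that the barrier would combine the easy passage with these two penalties, and that the transition state would be central.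

The energies come next, and for them barriers are counted from the reactant at its lowest located minimum; unless something else is named they are given in free energy (low modes after Grimme, 1 atm), in the gas phase, at ωB97M-V/def2-TZVP//B3LYP-D3(BJ)/def2-SVP. Between the two sides of the drawing, the calculation places a reaction energy of 9.1 kcal/mol in free energy (low modes after Grimme, 1 atm) between the separate, relaxed molecules of the two sides at ωB97M-V/def2-TZVP//B3LYP-D3(BJ)/def2-SVP in the gas phase. The climb from `COB(OC)[C@@H]1C=CC=C1F` comes out as a barrier of 22.5 kcal/mol in free energy (low modes after Grimme, 1 atm) above the reactant at its lowest located minimum at ωB97M-V/def2-TZVP//B3LYP-D3(BJ)/def2-SVP in the gas phase. The blind forecast of 18.0 kcal/mol for the barrier in free energy (low modes after Grimme, 1 atm) above the reactant at its lowest located minimum at ωB97M-V/def2-TZVP//B3LYP-D3(BJ)/def2-SVP in the gas phase came out 4.5 kcal/mol too low.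

The path runs in one stage.

The geometry along that path can now be read bond by bond. On the C3 side, the optimised structures have B4-C3 at 1.60 Å at the reactant end of the path and B4-C3 at 1.88 Å at the transition state. The forecast of 2.05 Å for B4-C3 came out 0.17 Å too long. On the C9 side, the path ends with B4-C9 at 1.63 Å at the product end of the path, and the saddle point has B4-C9 at 1.82 Å at the transition state. The forecast of 1.95 Å for B4-C9 came out 0.13 Å too long, which counts as a hit. Set side by side, B4-C3 at the transition state, 1.88 Å, is longer than B4-C9, 1.82 Å.

Distances leave open how far the electrons have moved, and here the bond orders are of Wiberg's kind, in the IAO basis and the charges are IAO charges, at B3LYP-D3(BJ)/def2-SVP. The boron atom appears as B4 with a charge of 0.50 e at the reactant end of the path and B4 with a charge of 0.49 e at the transition state. The carbon that boron leaves appears as C3 with a charge of -0.30 e at the reactant end of the path and C3 with a charge of -0.21 e at the transition state. The carbon that bears fluorine appears as C9 with a charge of 0.29 e at the reactant end of the path and C9 with a charge of 0.22 e at the transition state.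

Within the ring, the two bonds drawn double on the right appear as C3-C2 with a bond order of 1.34 and C1-C8 with a bond order of 1.48. The two bonds drawn single on the right appear as C9-C1 with a bond order of 1.24 and C8-C2 with a bond order of 1.41. At boron itself, the saddle point has B4-C9 with a bond order of 0.50 and B4-C3 with a bond order of 0.43. Counted as progress, B4-C9 has covered 58% of the way to its product bond order, and B4-C3 has covered 53% of the way to its product bond order. The two forming and breaking bonds have made 55% of their change in bond order on average, and the calculation assigns a synchronicity of 0.96 at the transition state. On where the saddle point stands along the path, the blind forecast that the transition state would be central holds: the saddle point is central.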